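`CC[C:2]([CH:7]=[CH2:8])=[CH2:9].COC(=O)C[CH:6]=[O:3]`

Notes to self on one saddle point, looked at level by level. In the four-carbon unit of the diene, C2 carries an ethyl group and has C9 and C7 as neighbours. C9 and C8 are the two methylene ends, and C7 bears one hydrogen. In the other partner, C6 is the aldehyde carbon, double-bonded to O3, and next to it stands a methylene group that bears the ester group.

As drawn: `CC[C:2]([CH:7]=[CH2:8])=[CH2:9].COC(=O)C[CH:6]=[O:3]>>CC[C:2]1=[CH:7][CH2:8][O:3][C@H:6](CC(=O)OC)[CH2:9]1`

As drawn, from left to right, this step is a hetero-Diels-Alder reaction of a diene with a heterodienophile.

Reading the two sides, C9-C6 forms and C8-O3 forms, so two new bonds close a ring. C2-C7 rises to a double bond, C9-C2 drops to a single bond, C7-C8 drops to a single bond and C6-O3 drops to a single bond. At the saddle point the reacting atoms form a ring of six atoms, and the shape is endo.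

The saddle point and the minima on both sides were optimised at B3LYP-D3(BJ)/def2-SVP in gas phase; every other level here is a single point on those geometries. How high is the saddle point, then, and how far does that figure differ from level to level on the same structures? What does the reaction energy do across those levels? For my bookkeeping, here the level is B3LYP-D3(BJ)/def2-SVP in the gas phase, energies are told in electronic energy and a barrier is measured from the separated molecules, save where something else is named.

Shifts come first, and I take the levels by name: the two that share a basis set, then the two that share a functional, then the remaining one. With the first of the shared-basis pair, going from B3LYP-D3(BJ)/def2-SVP to B3LYP/6-31G(d)//B3LYP-D3(BJ)/def2-SVP, in electronic energy in the gas phase, raises the barrier, counted from the separated molecules, by 8.0 kcal/mol (this shift includes the effect of dropping the dispersion correction). With its partner, going from B3LYP-D3(BJ)/def2-SVP to B3LYP-D3(BJ)/6-31G(d)//B3LYP-D3(BJ)/def2-SVP, in electronic energy in the gas phase, moves the barrier, counted from the separated molecules, by 0.9 kcal/mol: the two values count as about the same. Turning to the pair with a shared functional, going from B3LYP-D3(BJ)/def2-SVP to M06-2X/6-311+G(d,p)//B3LYP-D3(BJ)/def2-SVP, in electronic energy in the gas phase, raises the barrier, counted from the separated molecules, by 6.0 kcal/mol. For the other member of that pair, going from B3LYP-D3(BJ)/def2-SVP to M06-2X/def2-TZVP//B3LYP-D3(BJ)/def2-SVP, in electronic energy in the gas phase, raises the barrier, counted from the separated molecules, by 7.6 kcal/mol. The remaining level stands alone in my list, and going from B3LYP-D3(BJ)/def2-SVP to ωB97X-D/def2-SVP//B3LYP-D3(BJ)/def2-SVP, in electronic energy in the gas phase, raises the barrier, counted from the separated molecules, by 3.8 kcal/mol.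

Now the barriers themselves, in the same order. The reference is a barrier that comes to 15.2 kcal/mol in electronic energy above the separated molecules at B3LYP-D3(BJ)/def2-SVP in the gas phase. The first of the shared-basis pair carries a barrier that comes to 23.2 kcal/mol in electronic energy above the separated molecules at B3LYP/6-31G(d)//B3LYP-D3(BJ)/def2-SVP in the gas phase. Its partner carries a barrier that comes to 14.3 kcal/mol in electronic energy above the separated molecules at B3LYP-D3(BJ)/6-31G(d)//B3LYP-D3(BJ)/def2-SVP in the gas phase. Next in my list comes a barrier that comes to 21.2 kcal/mol in electronic energy above the separated molecules at M06-2X/6-311+G(d,p)//B3LYP-D3(BJ)/def2-SVP in the gas phase. The other member of that pair has a barrier that comes to 22.8 kcal/mol in electronic energy above the separated molecules at M06-2X/def2-TZVP//B3LYP-D3(BJ)/def2-SVP in the gas phase. The list ends with a barrier that comes to 19.0 kcal/mol in electronic energy above the separated molecules at ωB97X-D/def2-SVP//B3LYP-D3(BJ)/def2-SVP in the gas phase.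

Now the reaction energies, again in that order. The calculation starts from a reaction energy of -29.9 kcal/mol in electronic energy between the separate, relaxed molecules of the two sides at B3LYP-D3(BJ)/def2-SVP in the gas phase. The shared-basis pair opens with a reaction energy of -22.6 kcal/mol in electronic energy between the separate, relaxed molecules of the two sides at B3LYP/6-31G(d)//B3LYP-D3(BJ)/def2-SVP in the gas phase. Its second member has a reaction energy of -29.9 kcal/mol in electronic energy between the separate, relaxed molecules of the two sides at B3LYP-D3(BJ)/6-31G(d)//B3LYP-D3(BJ)/def2-SVP in the gas phase. For the shared-functional pair, I note a reaction energy of -30.5 kcal/mol in electronic energy between the separate, relaxed molecules of the two sides at M06-2X/6-311+G(d,p)//B3LYP-D3(BJ)/def2-SVP in the gas phase. Beside it goes a reaction energy of -29.5 kcal/mol in electronic energy between the separate, relaxed molecules of the two sides at M06-2X/def2-TZVP//B3LYP-D3(BJ)/def2-SVP in the gas phase. The remaining entry is a reaction energy of -35.4 kcal/mol in electronic energy between the separate, relaxed molecules of the two sides at ωB97X-D/def2-SVP//B3LYP-D3(BJ)/def2-SVP in the gas phase.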